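What did the forecaster look at on seeing these structures? To the forecaster the negative carbon came to mind at once. Here is the step, with labels on the reacting atoms: `CC(=O)c1cc[c:4]([S@@+:9]([CH2-:6])[CH2:3][CH3:2])cc1>>CC(=O)c1cc[c:4]([S:9][CH3:6])cc1.[CH2:3]=[CH2:2]`.

You can read the left side yourself. Sulfur S9 carries the positive charge and three carbons: C6, which bears the negative charge, C3 of the ethyl chain, and C4 of the benzene ring. An acetyl group stands para to sulfur on that ring. On the right you find `[CH3:6][S:9][c:4]1ccc(C(C)=O)cc1`, in which C6 has become a methyl group, and `[CH2:3]=[CH2:2]`, built from C2 and C3. Which bonds must change? H2-C6 forms, H2-C2 breaks and C3-S9 breaks. As drawn, from left to right, this step is an alpha',beta elimination of a free sulfonium ylide over five centres, the ylide carbon taking the beta hydrogen, giving an alkene and a sulfide.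

Now follow the reasoning from the structures alone. The forecaster reasoned that C6 would act as an internal base and reach over to H2. It reasoned that the electrons of C3-S9 would fall back onto sulfur in the same coupled event. The forecaster argued that the para acetyl group should make the sulfide a slightly better leaving group. The forecaster reasoned from that leaving group and the cyclic shape to a single figure for the gas-phase barrier. The forecaster expected a strongly exothermic step, with a stable alkene and a neutral sulfide replacing a charged ylide. The forecaster concluded that the transition state should be central, with reactant and product character in balance. It expected C3-S9 to be clearly stretched beyond its normal length at that point, and it expected H2-C2 to be lengthened as well.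

Now to the calculation, and a word on its energies. What follows is electronic energy at ωB97X-D/def2-TZVP on geometries from B3LYP-D3(BJ)/def2-SVP in the gas phase, with each barrier counted from the minimum at the reactant end of the path, wherever nothing else is named. What does the path look like? The path has a single stage, and its saddle point carries a single imaginary frequency of 440i cm-1. Where do the two ends of the path lie? The calculation places them at a reaction energy of -31.0 kcal/mol between the minima at the two ends of the path, in electronic energy at ωB97X-D/def2-TZVP//B3LYP-D3(BJ)/def2-SVP in the gas phase. And how high is the climb between them? The barrier in electronic energy above the minimum at the reactant end of the path in the gas phase, always with the saddle point and the minima on both sides as optimised at B3LYP-D3(BJ)/def2-SVP, comes to 11.7 kcal/mol at B3LYP-D3(BJ)/def2-SVP, 16.3 kcal/mol at M06-2X/6-31G(d), 13.2 kcal/mol at PBE0-D3(BJ)/def2-SVP, 16.6 kcal/mol at PBE0-D3(BJ)/def2-TZVP and 19.8 kcal/mol at ωB97X-D/def2-TZVP. The blind forecast of 21.0 kcal/mol for the barrier in electronic energy above the minimum at the reactant end of the path at ωB97X-D/def2-TZVP//B3LYP-D3(BJ)/def2-SVP in the gas phase was 1.2 kcal/mol too high, which counts as a hit.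

Turn to the geometry, and begin on the ethyl chain. Along the chain the optimised structures have H2-C2 at 1.10 Å at the reactant end of the path and H2-C2 at 1.21 Å at the transition state. The forecast of 1.35 Å for H2-C2 was 0.14 Å too long. What about the bond to sulfur? Here the path goes through C3-S9 at 1.86 Å at the reactant end of the path and C3-S9 at 2.30 Å at the transition state. The forecast of 2.25 Å for C3-S9 was 0.05 Å too short, which counts as a hit.

And the new partner of the hydrogen? The saddle point holds H2-C6 at 1.74 Å, and the path ends with H2-C6 at 1.10 Å at the product end of the path. H2-C2 at the transition state, 1.21 Å, is shorter than H2-C6, 1.74 Å. The chain from H2 to S9 shows an angle H2-C2-C3-S9 of -2° at the transition state. Which motion carries the molecule over the saddle point? Of the stretching of the three forming and breaking bonds in the imaginary mode, H2-C6 makes up 75%. Of the stretching of the three forming and breaking bonds in the imaginary mode, H2-C2 makes up 16%. Of the stretching of the three forming and breaking bonds in the imaginary mode, C3-S9 makes up 10%.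

To follow the electrons you need one convention. The charges are IAO charges and the bond orders are of Wiberg's kind, in the IAO basis, at B3LYP-D3(BJ)/def2-SVP. Take the two charged centres of the drawing. At the start you see C6 with a charge of -0.81 e at the reactant end of the path and S9 with a charge of 0.75 e. At the saddle point you see C6 with a charge of -0.65 e at the transition state and S9 with a charge of 0.51 e. Look also at C2-C3 and S9-C4, where the saddle point has a C2-C3 bond order of 1.25 and an S9-C4 bond order of 1.00.

How far along are the three bonds of the step? The saddle point holds an H2-C6 bond order of 0.25, an H2-C2 bond order of 0.70 and a C3-S9 bond order of 0.44. H2-C6 stands at 26% of its change in bond order, and H2-C2 stands at 27% of its change in bond order. C3-S9 stands at 48% of its change in bond order. On average the three forming and breaking bonds stand at 34% of their change in bond order. The blind forecast that the transition state would be central does not hold: this is an early transition state.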